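The rings come first. A five-membered thiophene ring is fused along one carbon-carbon bond to a six-membered ring that holds a nitrogen, and that nitrogen carries an acetyl group. Here is the molecule: `[NH:3]([c:2]1c(c2CCN(Cc2[s:7]1)C(=O)C)C#N)[C:6]([CH:5](C)C)=[O:4]` The thiophene carries a nitrile on the carbon beside C2. C2 is bonded to S7 and to N3. N3 holds H3 and C6. C6 holds O4 and C5, and C5 carries two methyl groups. The moving part is C6-N3. No bond forms or breaks: this is a rotation about the carbon-nitrogen bond in an N-aryl amide. The numbers all come from one place. Both energies and geometries were computed with a neural network potential named OrbMol v2.

The forecaster took C6-N3 for a partial double bond, whose turning breaks the overlap between the lone pair on N3 and the carbonyl. That overlap looked weakened already, since N3 also donates into the thiophene ring, which the nitrile makes electron-poor, and the barrier was judged lower than in a simple alkyl amide. The start, with H3 beside O4, seemed strained, for it puts the ring at C2 on the side of the branched carbon C5 and probably twists that ring out of the amide plane. The end, with C2 beside O4, seemed the usual arrangement: the molecule can lie flat, O4 can make an attractive contact with S7, and the ring stays conjugated with N3. That contact and the relief of strain led the forecaster to place the end clearly below the start, by more than in a plain anilide. With the start already raised and the ring competing for the lone pair, the barrier from the start was set accordingly. At the transition state the forecaster saw the nitrogen pyramidalise and C6-N3 stretch toward a single-bond value.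

The potential aims to copy ωB97M-V with def2-TZVPD. Now the calculation speaks. Counting starts at the starting minimum, with gas-phase electronic energy, where nothing else is named. The path crosses a saddle point 12.1 kcal/mol above the start in electronic energy, and I read a free energy barrier of 12.0 kcal/mol at 298 K (Grimme's treatment of low modes). The barrier rests on one starting conformer. The guess of 13.0 kcal/mol for the barrier in electronic energy was 0.9 kcal/mol too high. 18.3 kcal/mol in electronic energy for the reverse step is the other side of that saddle.

Where does the end lie? Counted from the start, the final form is 6.2 kcal/mol lower in electronic energy. In free energy at 298 K the end lies at -5.7 kcal/mol against the start. The guess for the end minus the start in electronic energy, -4.5 kcal/mol, proved 1.7 kcal/mol too high.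

Now the motion itself. H3 and C2 trade places: H3 is on the side of O4 at the outset, C2 at the finish. At the outset the torsion O4-C6-N3-H3 is about 0°, at the top 69°, at the finish about 180°. The torsion angle O4-C6-N3-C2 runs from about 175° at the outset to -64° at the top and to about 0° at the finish. At the top H3 and C2 straddle the carbonyl plane and lean toward O4.

What does the axis do? At the top C6-N3 stands at 1.46 Å; it is 1.39 Å at the outset and 1.38 Å at the finish. The guess for the axis at the transition state, 1.43 Å, turned out 0.03 Å too short. At the top the angle sum at N3 comes to about 345°; it is 360° at the outset and 360° at the finish. C6-O4 goes from 1.21 Å through 1.20 Å at the top to 1.21 Å. At the top C6-C5 is 1.51 Å; it is 1.52 Å at the outset and 1.51 Å at the finish.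

I look at the neighbours last. The group joined through C2-N3 turns as well. At the top the twist about C2-N3 (zero when flat) comes to about 35°; it is about 65° at the outset and about 0° at the finish. A turn about C6-C5 comes with the motion. Only one of the two paths over the top was calculated.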